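`c1cncc([B:9](c2cccnc2)[CH2:5][C:8]#[N:3])c1`

Let us start with what is on the board. Boron B9 has three carbons on it: two pyridyl rings, each bound through a ring carbon, and the methylene carbon C5. C5 carries the cyano group, with C8 triple-bonded to N3. We write the step as `c1cncc([B:9](c2cccnc2)[CH2:5][C:8]#[N:3])c1>>c1cncc([B:9](c2cccnc2)[N:3]=[C:8]=[CH2:5])c1`.

As drawn, from left to right, this step is a 1,3 shift of boron from carbon to nitrogen in alpha-boryl nitriles.

Reading the two ends of the drawing, B9-N3 forms and B9-C5 breaks. C5-C8 rises to a double bond, and C8-N3 drops to a double bond. What should this cost us? From the structures one would expect N3 to need pulling toward B9, with the cyano group bent on the way. That bending should cost energy, but the empty p orbital on boron should pay some of it back by accepting the lone pair of N3.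

What about the two ends of the step? The forecaster reasoned that two effects would oppose each other there. The forecaster argued that turning the nitrile into cumulated double bonds would be unfavourable by a sizable amount. Trading a boron-carbon bond for a boron-nitrogen bond should be strongly favourable, through bond strength and through donation from N3 into boron. The forecaster concluded that the two would nearly cancel, and that the product would lie slightly above the reactant.

Before any energy goes on the board, we fix the setting, unless another is named: electronic energy, ωB97M-V/def2-TZVP//B3LYP-D3(BJ)/def2-SVP, the gas phase, with a barrier measured from the reactant at its lowest located minimum. The climb to the saddle point comes out as a barrier of 27.4 kcal/mol in electronic energy above the reactant at its lowest located minimum at ωB97M-V/def2-TZVP//B3LYP-D3(BJ)/def2-SVP in the gas phase. On the height of that climb, the blind forecast of 24.0 kcal/mol for the barrier in electronic energy above the reactant at its lowest located minimum at ωB97M-V/def2-TZVP//B3LYP-D3(BJ)/def2-SVP in the gas phase proved 3.4 kcal/mol too low.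

Where do we count from? The path itself begins in a minimum of its own, a second starting point beside the lowest one. From that second start the step has a barrier of 26.8 kcal/mol in electronic energy above the minimum at the reactant end of the path at ωB97M-V/def2-TZVP//B3LYP-D3(BJ)/def2-SVP in the gas phase.

Now we hold the geometries still and change only the level. The barrier in electronic energy above the reactant at its lowest located minimum in the gas phase, always with the saddle point and the minima on both sides as optimised at B3LYP-D3(BJ)/def2-SVP, comes to 28.1 kcal/mol at B3LYP-D3(BJ)/def2-SVP, 29.6 kcal/mol at B3LYP/6-31G(d), 28.5 kcal/mol at B3LYP-D3(BJ)/6-31G(d), 27.6 kcal/mol at ωB97X-D/def2-SVP and 27.4 kcal/mol at ωB97M-V/def2-TZVP. We take the shifts one at a time. First, with B3LYP-D3(BJ)/def2-SVP as the reference, B3LYP/6-31G(d)//B3LYP-D3(BJ)/def2-SVP gives a barrier, counted from the reactant at its lowest located minimum, that is 1.5 kcal/mol higher, in electronic energy in the gas phase. Then, with B3LYP-D3(BJ)/def2-SVP as the reference, B3LYP-D3(BJ)/6-31G(d)//B3LYP-D3(BJ)/def2-SVP moves the barrier, counted from the reactant at its lowest located minimum, by no more than 0.4 kcal/mol, in electronic energy in the gas phase: the two values count as about the same. Finally, with B3LYP-D3(BJ)/def2-SVP as the reference, ωB97X-D/def2-SVP//B3LYP-D3(BJ)/def2-SVP moves the barrier, counted from the reactant at its lowest located minimum, by no more than 0.5 kcal/mol, in electronic energy in the gas phase: the two values count as about the same.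

Where does the step lead? The step has a reaction energy that comes to -0.2 kcal/mol in electronic energy between the reactant and the product, each at its lowest located minimum at ωB97M-V/def2-TZVP//B3LYP-D3(BJ)/def2-SVP in the gas phase. The blind forecast of 3.0 kcal/mol for the reaction energy in electronic energy between the reactant and the product, each at its lowest located minimum at ωB97M-V/def2-TZVP//B3LYP-D3(BJ)/def2-SVP in the gas phase proved 3.2 kcal/mol too high. The path shows a reaction energy that comes to -0.7 kcal/mol in electronic energy between the minima at the two ends of the path at ωB97M-V/def2-TZVP//B3LYP-D3(BJ)/def2-SVP in the gas phase. The path also shows a reaction energy that comes to -7.7 kcal/mol in electronic energy between the minima at the two ends of the path at B3LYP-D3(BJ)/def2-SVP in the gas phase.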